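Look first at the bonds in this step: `c1ccc(Cn2cc3c(n2)CCC[C:7]3=[O:5])cc1.[IrH+:3]<-1<-2<-3<-4<-5([O:1]CC[NH:6]1C)<-[c-]1([c]5([c]2([c]4(C)[c]31C)C)C)C>>c1ccc(Cn2cc3c(n2)CCC[C@H:7]3[OH:5])cc1.[Ir+:3]<-1<-2<-3<-45([O:1]CC[N:6]5C)<-[c-]5([c]1([c]2(C)[c]3([c]45C)C)C)C`. By the drawing, C7-H3 and O5-H6 form while Ir3-H3 and N6-H6 break. The step is the reduction of a carbonyl group by an iridium hydride and the amine bound beside it. At the start Ir3 carries pentamethylcyclopentadienyl and an amino alkoxide. A neural network potential named OrbMol v2 gave energies and coordinates. In that amino alkoxide, an ethylene bridge joins O1 to N6, and N6 also carries a methyl group and H6. The charges drawn on the metal and on its ring cancel, and the complex is neutral. This is one step of the cycle, from a complex taken as already formed. The two molecules lie together as one complex at the start and at the end. The partner is a ketone: C7 sits in a carbocycle fused to a pyrazole, and a benzyl group sits on a pyrazole nitrogen. The end drawing gives C7 a defined configuration.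

The forecaster had the structures, the type of step, the method and a remark on the start, and no number. The forecaster reasoned that the methylated ring pushed electron density onto iridium and made H3 a fairly good hydride donor, while H6 on N6 was only modestly acidic. It judged that this pairing suited a concerted outer-sphere delivery, with H3 going to C7 and H6 to O5 through a six-membered ring, the ketone staying off the metal. The forecaster took the alkoxide arm as a strong donor that enriched the hydride and later fed the vacant site beside the new amido N6, which kept the loss of hydride from costing too much. The pyrazole, electron-rich and conjugated with the ketone, made C7 a weak electrophile that gave up that conjugation on reduction, and this was expected to raise both barrier and reaction energy against a simple aryl ketone. Counting from a hydrogen-bonded start, the forecaster settled on a modest barrier and a mildly uphill step, the product being an unsaturated metal held only by a hydrogen bond from the alcohol. From the uphill step, it expected a somewhat late saddle point for the hydride, with the proton lagging and the heavy Ir3-H3 bond stretching little.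

OrbMol v2 was fitted to ωB97M-V/def2-TZVPD, and a small network taught at this level on like steps corrected the electronic energies. The electronic energies include no zero-point energy, and a hydrogen moves in this step. Gas-phase electronic energy is meant, counted from the starting minimum. The path crosses a saddle point 21.5 kcal/mol above the start. The barrier counts from one conformer and arrangement of the partners, and a lower one is not ruled out. The forecast of 11.0 kcal/mol for the barrier ended up 10.5 kcal/mol too low. The second minimum sits 8.0 kcal/mol above the first. On the end minus the start the forecaster offered 5.0 kcal/mol, which is 3.0 kcal/mol too low. The end complex faces a return barrier of 13.5 kcal/mol.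

Now the geometry. At the saddle point the hydride lies nearer to carbon than to the metal but still bridges both, and the proton is on the move. Follow the proton first. N6-H6 passes from 1.02 Å at the outset to 1.22 Å at the top. O5-H6 is 0.97 Å at the finish. The saddle-point length of O5-H6 is left out, as the method fixes it less well. The angle N6-H6-O5 is 169° at the top. The carbonyl and the metal frame come next. At the outset O5-C7 is 1.22 Å, at the top 1.33 Å, at the finish 1.42 Å. At the outset Ir3-N6 is 2.15 Å, at the top 2.10 Å, at the finish 1.94 Å. At the outset Ir3-O1 is 2.07 Å, at the top 2.02 Å, at the finish 1.98 Å. Last comes the hydride. At the top C7-H3 is 1.23 Å, at the finish 1.10 Å. The forecast of 1.50 Å for C7-H3 in the transition state lay 0.27 Å too long. Ir3-H3 is 1.60 Å at the outset and 1.85 Å at the top. The guess for Ir3-H3 in the transition structure, 1.73 Å, proved 0.12 Å too short.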